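`COC(=O)[c:6]1[cH:4][cH:5]oc(=O)[cH:3]1.CC(=O)[C:8]#[CH:9]`

What becomes of C3-C9 and C5-C8 in `COC(=O)[c:6]1[cH:4][cH:5]oc(=O)[cH:3]1.CC(=O)[C:8]#[CH:9]>>COC(=O)[C:6]1=[CH:4][C@@H:5]2OC(=O)[C@H:3]1[CH:9]=[C:8]2C(C)=O`?

The step drawn here, read from left to right, is a Diels-Alder reaction of a 2-pyrone with an alkyne.

Which bonds are made? Two bonds form, C3-C9 and C5-C8, and each is a new link between the two molecules. No bond breaks as drawn. C3 and C5 are the two ends of the four-carbon stretch C3, C6, C4, C5 of the pyrone. C8 and C9 are the two carbons of the triple bond.

What sits at these atoms in the pyrone? The molecule is a six-membered ring of C3, C6, C4, C5, the ring oxygen and a carbonyl carbon. C3 bears one hydrogen and is bonded to that carbonyl carbon. C5 bears one hydrogen and is bonded to the ring oxygen. C4 bears one hydrogen, and C6 carries the methyl ester group.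

And in the alkyne? C9 is the terminal carbon and bears one hydrogen. C8 carries the acetyl group. The new bond C5-C8 therefore joins the acetyl-bearing carbon to the carbon next to the ring oxygen.

Which of the remaining bonds change? C3-C6 drops to a single bond, and so does C4-C5. C6-C4 rises to a double bond. The triple bond C9-C8 drops to a double bond.

What is new in the product? A six-membered carbon ring now runs through C3, C6, C4, C5, C8 and C9, and the ring oxygen and the carbonyl carbon span it as a bridge between C3 and C5. Each of these two bridgehead atoms now has four single bonds.

Geometries from B3LYP-D3(BJ)/def2-SVP; on them electronic energies in the gas phase, barriers from the separated molecules.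

This step's barrier reads 12.8 kcal/mol at B3LYP-D3(BJ)/def2-SVP and 15.6 kcal/mol at B3LYP-D3(BJ)/def2-TZVP, a move by +2.8 kcal/mol.

That move has a median of +3.7 kcal/mol in its class (163 steps computed alike) and runs from +2.9 kcal/mol to +4.6 kcal/mol in eight of ten: this step lies under the lower end of that span.

In eight of ten or more of these steps the class's median, added to the barrier at B3LYP-D3(BJ)/def2-SVP, gave the barrier at B3LYP-D3(BJ)/def2-TZVP to within 0.9 kcal/mol: on a next step of the class computed alike allow for that much.

On this step itself 12.8 kcal/mol with the median added gives 16.5 kcal/mol, 0.9 kcal/mol from the 15.6 kcal/mol at B3LYP-D3(BJ)/def2-TZVP: within that allowance; that allowance is the span's longer side: a step can lie beyond the nearer end of the span and within the allowance; with nothing added the two barriers lie 2.8 kcal/mol apart; this step is one of the 163 steps counted.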